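Notes to self on this one. I start with the groups around the reacting atoms in `C[N:6]1[CH:2]=[C:3](F)[C:7](=O)[C:5]1=[O:8]>>C/[N:6]=[CH:2]/[C:3](F)=[C:7]=O.[C-:5]#[O+:8]`. N6 carries a methyl group and sits between C2 and C5. C5 is a carbonyl carbon with O8 on it, and its other ring neighbour, C7, is a second carbonyl carbon. C3 stands next to C7 and carries the fluorine, C2 carries a hydrogen, and C3-C2 is drawn double. The ring has five atoms.

As drawn, from left to right, this step is a loss of carbon monoxide from a pyrrole-2,3-dione to an imidoylketene.

Two bonds break, N6-C5 and C5-C7, and C5 leaves with O8 as carbon monoxide. In the open chain that remains, N6-C2 rises to a double bond, C3-C2 drops to a single bond and C7-C3 rises to a double bond.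

The forecaster reasoned that two carbonyl groups side by side in a small ring would be unfavorable. It argued that relieving this would help drive the step. The forecaster expected the nitrogen lone pair to assist the N6-C5 cleavage. It thought the very strong triple bond of carbon monoxide would repay much of the cost of the broken sigma bonds. Against that, the forecaster judged a ketene plus an imine to be products of no special stability. The forecaster concluded that the step would end uphill and that the two broken sigma bonds would set the height of the barrier.

Before any energy, the convention: unless the sentence names something else, read every energy as electronic energy at ωB97M-V/def2-TZVP on geometries from B3LYP-D3(BJ)/def2-SVP in the gas phase and every barrier as measured from the reactant at its lowest located minimum. The calculation has this step pass over a barrier of 44.4 kcal/mol in electronic energy above the reactant at its lowest located minimum at ωB97M-V/def2-TZVP//B3LYP-D3(BJ)/def2-SVP in the gas phase. On the height of the saddle point, the blind forecast of 46.0 kcal/mol for the barrier in electronic energy above the reactant at its lowest located minimum at ωB97M-V/def2-TZVP//B3LYP-D3(BJ)/def2-SVP in the gas phase was 1.6 kcal/mol too high, which counts as a hit.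

One molecule stands on the left, so no separated partners enter the count. The minimum at the reactant end of the path is a starting point of its own. From there the step has a barrier of 44.4 kcal/mol in electronic energy above the minimum at the reactant end of the path at ωB97M-V/def2-TZVP//B3LYP-D3(BJ)/def2-SVP in the gas phase.

Now the same geometries at other levels. With the saddle point and the minima on both sides kept as optimised at B3LYP-D3(BJ)/def2-SVP, the barrier in electronic energy above the reactant at its lowest located minimum in the gas phase comes to 46.7 kcal/mol at B3LYP-D3(BJ)/def2-SVP, 41.0 kcal/mol at B3LYP-D3(BJ)/def2-TZVP, 46.7 kcal/mol at M06-2X/6-31G(d), 53.7 kcal/mol at ωB97X-D/def2-SVP and 44.4 kcal/mol at ωB97M-V/def2-TZVP. Taking the shifts one by one, set against B3LYP-D3(BJ)/def2-SVP, B3LYP-D3(BJ)/def2-TZVP//B3LYP-D3(BJ)/def2-SVP lowers the barrier, counted from the reactant at its lowest located minimum, by 5.7 kcal/mol; both barriers are in electronic energy in the gas phase. Next in the list, set against B3LYP-D3(BJ)/def2-SVP, M06-2X/6-31G(d)//B3LYP-D3(BJ)/def2-SVP moves the barrier, counted from the reactant at its lowest located minimum, by 0.0 kcal/mol: the two values count as about the same; both barriers are in electronic energy in the gas phase. And then, set against B3LYP-D3(BJ)/def2-SVP, ωB97X-D/def2-SVP//B3LYP-D3(BJ)/def2-SVP raises the barrier, counted from the reactant at its lowest located minimum, by 7.0 kcal/mol; both barriers are in electronic energy in the gas phase.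

Now where the step leads. The path ends on a 33.4 kcal/mol reaction energy in electronic energy between the minima at the two ends of the path at ωB97M-V/def2-TZVP//B3LYP-D3(BJ)/def2-SVP in the gas phase. It also carries a 41.3 kcal/mol reaction energy in electronic energy between the minima at the two ends of the path at B3LYP-D3(BJ)/def2-SVP in the gas phase. The two sides give a 35.3 kcal/mol reaction energy in electronic energy between the separate, relaxed molecules of the two sides at ωB97M-V/def2-TZVP//B3LYP-D3(BJ)/def2-SVP in the gas phase. The blind forecast of 8.0 kcal/mol for the reaction energy in electronic energy between the separate, relaxed molecules of the two sides at ωB97M-V/def2-TZVP//B3LYP-D3(BJ)/def2-SVP in the gas phase was 27.3 kcal/mol too low.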